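Begin at the reactant end of the path, before any bond has started to change. What stands there? Two separate molecules: the ketene `O=[C:4]=[CH:1]F` and the aldehyde `Clc1ccccc1[CH:7]=[O:3]`.

And where does the path end? The reaction as drawn, with its reacting atoms labelled, is `O=[C:4]=[CH:1]F.Clc1ccccc1[CH:7]=[O:3]>>O=[C:4]1[C@H:1](F)[C@H:7](c2ccccc2Cl)[O:3]1`.

The step drawn here, read from left to right, is a [2+2] cycloaddition of a ketene with a carbonyl compound to a beta-lactone.

Which atoms take part? In the ketene, C4 is the central carbon: it holds a terminal oxygen by one double bond and C1 by another. C1 is the outer carbon of that chain. In the aldehyde, C7 is the carbonyl carbon and O3 is its oxygen.

Which bonds are new? Two bonds form. C1-C7 joins the outer carbon of the ketene to the carbonyl carbon of the aldehyde. C4-O3 joins the central carbon of the ketene to the carbonyl oxygen of the aldehyde.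

What happens to the bonds already there? No bond between these four atoms breaks. C1-C4 drops to a single bond, and C7-O3 drops to a single bond. The terminal oxygen on C4 keeps its double bond, drawn the same way in the ketene and in the product.

What does the product look like? Its ring has four members, three carbons and one oxygen. Reading round from the carbonyl carbon C4, the ring passes through C1, then C7, then O3, and returns to C4.

What do the reacting atoms carry? C1 bears a fluorine and one hydrogen, in the ketene and in the product alike. C7 bears one hydrogen and an aryl ring. That ring is a phenyl ring with a chlorine on the carbon next to the one joined to C7, an ortho chlorine. The fluorine therefore stands directly on one end of the new bond C1-C7, and the aryl ring stands directly on the other end. O3 bears no group of its own.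

What does the product hold at these carbons? C1 and C7 each carry four different groups there: C1 has the fluorine, a hydrogen, C4 and C7, and C7 has the aryl ring, a hydrogen, O3 and C1. Both are drawn as defined stereocentres.

How far a bond has come means the share that it has made of its change in Wiberg bond order between the path's two ends; energies are electronic, at B3LYP-D3(BJ)/def2-SVP, in the gas phase, counted from the complex of the two partners. 13.7 kcal/mol up to the saddle point, -35.0 kcal/mol from end to end of the path. The saddle point has C1-C7 at 2.46 Å (bond order 0.19) and C4-O3 at 1.80 Å (bond order 0.41).

At the saddle point the two forming bonds have come 29% of their way on the mean; its class, 342 steps computed alike, has a median of 34%, with eight of ten from 29% to 41%: this step lies at the lower edge of that span, within a point of its end. These steps split at their median reaction energy, -30.7 kcal/mol: the more downhill half has its saddle points at a median of 32%, the other half at 36%: 4 points apart, the more downhill half the less far along, but step by step the tie is weak (a correlation of +0.33 between reaction energy and progress; under +0.50): in this class the two halves do not part clearly; this step is of the more downhill half. Its class beside two others computed alike, in the order of their median reaction energies; each gives that median and the median of how far the bonds have come at the saddle points: a retro-Diels-Alder loss of dinitrogen from a 3,6-dihydropyridazine to a diene, 274 steps: -31.5 kcal/mol, 38%; this step's class, 342 steps: -30.7 kcal/mol, 34%; an azide-tetrazole ring closure, 382 steps: +0.9 kcal/mol, 36%. A next step of this step's class has 7 points to allow for around the class's median: eight of ten or more of its steps keep within that. At the more reliable ωB97M-V/def2-TZVP the median reaction energy for the azide-tetrazole ring closure would be about -5 kcal/mol in place of +0.9 kcal/mol, so over half of the steps counted for it are downhill, not uphill.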